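One bond has to be made in `CC(C)O[C:11](/[CH:4]=[CH:6]\[CH:10]=[CH:7]/[CH:9]=[CH2:8])=[CH2:1]>>CC(C)O/[C:11]1=[CH:4]/[CH:6]=[CH:10]\[CH:7]=[CH:9]/[CH2:8][CH2:1]1`: C8-C1 forms, joining the two methylene ends of the chain. The atoms already joined in the chain stay joined. C11-C1 drops to a single bond, and so do C6-C4, C7-C10 and C8-C9. C4-C11, C10-C6 and C9-C7 each rise to a double bond. The isopropoxy group stands on C11 on both sides of the arrow, and the drawn product has a ring of eight carbon atoms.

The step drawn here, read from left to right, is an 8 pi electrocyclic ring closure of an octatetraene.

The barrier is counted from the lowest conformer of the tetraene; the reactant end of the computed path is a coiled form of the chain that lies above that conformer, so a height counted from that end is smaller and is not the barrier of the reaction.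

How high is the barrier, and which of its several values belongs to which kind of energy? For all that comes next, unless the sentence names something else, read every energy as electronic energy at ωB97M-V/def2-TZVP on geometries from B3LYP-D3(BJ)/def2-SVP in the gas phase and every barrier as measured from the reactant at its lowest located minimum. On that footing the saddle point presents a barrier that comes to 16.1 kcal/mol in electronic energy above the reactant at its lowest located minimum at ωB97M-V/def2-TZVP//B3LYP-D3(BJ)/def2-SVP in the gas phase.

What do the vibrations make of that height? With the zero-point term included, the step shows a barrier that comes to 16.5 kcal/mol in electronic energy with zero-point energy above the reactant at its lowest located minimum at ωB97M-V/def2-TZVP//B3LYP-D3(BJ)/def2-SVP in the gas phase. Passing to enthalpy, the step shows a barrier that comes to 15.5 kcal/mol in enthalpy above the reactant at its lowest located minimum at ωB97M-V/def2-TZVP//B3LYP-D3(BJ)/def2-SVP in the gas phase.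

And what does free energy make of it? The plain harmonic treatment yields a barrier that comes to 18.4 kcal/mol in free energy (harmonic, 1 atm) above the reactant at its lowest located minimum at ωB97M-V/def2-TZVP//B3LYP-D3(BJ)/def2-SVP in the gas phase.

How are the soft vibrations handled? The treatment of low modes after Grimme gives each vibration an entropy between that of a harmonic oscillator and that of a free rotor, closer to the rotor the softer the vibration, and it leaves zero-point energy and enthalpy harmonic. Handled in this way, the saddle point stands at a barrier that comes to 17.7 kcal/mol in free energy (low modes after Grimme, 1 atm) above the reactant at its lowest located minimum at ωB97M-V/def2-TZVP//B3LYP-D3(BJ)/def2-SVP in the gas phase.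

What does the standard state do? With the change of standard state, the harmonic treatment brings a barrier that comes to 18.4 kcal/mol in free energy (harmonic, 1 M) above the reactant at its lowest located minimum at ωB97M-V/def2-TZVP//B3LYP-D3(BJ)/def2-SVP in the gas phase. Under the same change, the low-mode treatment brings a barrier that comes to 17.7 kcal/mol in free energy (low modes after Grimme, 1 M) above the reactant at its lowest located minimum at ωB97M-V/def2-TZVP//B3LYP-D3(BJ)/def2-SVP in the gas phase.

From where is the height counted? Each value so far names its starting point within it. The minimum at the reactant end of the path is a starting point of its own, and it carries a barrier that comes to 6.8 kcal/mol in electronic energy above the minimum at the reactant end of the path at ωB97M-V/def2-TZVP//B3LYP-D3(BJ)/def2-SVP in the gas phase.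

Where does the step lead? The closure has a reaction energy of -20.7 kcal/mol in electronic energy between the minima at the two ends of the path at B3LYP-D3(BJ)/def2-SVP in the gas phase. It also has a reaction energy of -22.1 kcal/mol in electronic energy between the minima at the two ends of the path at ωB97M-V/def2-TZVP//B3LYP-D3(BJ)/def2-SVP in the gas phase.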